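What happens between these two molecules, atom by atom, and how high is the barrier: `C1CC1[N+:1](=[CH2:2])[O-:3].C1[CH:9]=[CH:6]1>>C1CC1[N:1]1[CH2:2][C@H:9]2C[C@H:6]2[O:3]1`?

Start with what sits at the reacting atoms. On the left stands `[CH2:2]=[N+:1]([O-:3])C1CC1`, built around the chain C2, N1, O3. C2 is a methylene end, with two hydrogens and a double bond to N1. N1, in the middle of the chain, carries the formal positive charge and holds a cyclopropyl group, a three-membered ring joined through one of its carbons. O3 is bonded only to N1 and carries the formal negative charge. The partner is cyclopropene, `[CH:6]1=[CH:9]C1`. Its double bond joins C9 and C6, each bearing one hydrogen, and an unlabelled methylene carbon bridges the two, closing a three-membered ring.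

The step drawn here, read from left to right, is a 1,3-dipolar cycloaddition of a nitrone to an alkene.

Two bonds form, and they join the ends of the chain to the two alkene carbons. C2-C9 is a new carbon-carbon bond, between the methylene end and one ring carbon. O3-C6 is a new carbon-oxygen bond, between the oxygen and the other ring carbon. The C2-N1 double bond drops to a single bond, and C9-C6 drops to a single bond as well. No hydrogen moves, and the cyclopropyl group on N1 stays as drawn.

What is new in the product, `C1CC1[N:1]1[CH2:2][C@H:9]2C[C@H:6]2[O:3]1`, is a five-membered ring of N1, C2, C9, C6 and O3, which shares the C9-C6 edge with the three-membered ring. The formal charges are gone, and C9 and C6 are now stereocentres.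

Electronic energies in the gas phase, barriers from the complex of the two partners; both levels on geometries from B3LYP-D3(BJ)/def2-SVP. From the separated molecules this step's barrier at B3LYP-D3(BJ)/def2-SVP reads 1.1 kcal/mol; they first bind to a complex 5.0 kcal/mol below them, and from that complex the barriers here are counted. The depth of the complex is no sharp number here: in a double-zeta basis close partners borrow each other's basis functions, and that lowers both the complex and the transition state by a few kcal/mol against the separated molecules.

The barrier of this step: 6.1 kcal/mol at B3LYP-D3(BJ)/def2-SVP; 7.9 kcal/mol at B3LYP-D3(BJ)/def2-TZVP; the move, +1.8 kcal/mol. For that change the class's median is +2.5 kcal/mol over 386 steps computed alike; eight of ten lie between +1.7 kcal/mol and +3.1 kcal/mol; this step lies inside that span. For a next step of this class computed alike: add the class's median to the barrier at B3LYP-D3(BJ)/def2-SVP and allow for 0.8 kcal/mol: in eight of ten or more of these steps the sum lay that near the barrier at B3LYP-D3(BJ)/def2-TZVP. On this step itself 6.1 kcal/mol with the median added gives 8.6 kcal/mol, 0.7 kcal/mol from the 7.9 kcal/mol at B3LYP-D3(BJ)/def2-TZVP: within that allowance; taken as it is, the barrier at B3LYP-D3(BJ)/def2-SVP misses that at B3LYP-D3(BJ)/def2-TZVP by 1.8 kcal/mol; this step is itself among the 386 steps counted.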